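On seeing the structures, the forecaster thought of a ring that comes apart in one motion while a hydrogen shifts between neighbouring carbons. The reactant is `[CH2:5]1[CH2:3][NH:8][O:6][CH2:2]1`, a saturated ring of five atoms in which O6 and N8 are bonded to each other. The products are `[CH3:5][CH:2]=[O:6]` and `[CH2:3]=[NH:8]`. Read off the drawn structures, N8-O6 breaks, C3-C5 breaks, C2-H2 breaks and C5-H2 forms. In the products C2-O6 rises to a double bond and C3-N8 rises to a double bond.

The forecaster reasoned that two ring bonds would have to be paid for while the hydrogen bridges two adjacent carbons. It reasoned that such a shift should be geometrically demanding. The forecaster argued that the ring carries no substituent that could steady developing charge or radical character at C3, so nothing would reduce the cost. A high barrier was therefore expected.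

On the geometry, the forecaster judged the nitrogen-oxygen bond to be the weakest in the ring, so it expected that bond to be stretched considerably at the saddle point. The hydrogen was expected to be elongated from C2 but not yet handed over to C5. The forecaster concluded that cleavage would be advanced while the hydrogen would remain shared, so it expected a central transition state.

The RGD1 data set reports no path followed from this saddle point at a DFT level; it assigned the saddle point to this reaction with a trained classifier. The saddle point and the energies are the set's: electronic energies at B3LYP-D3/TZVP in the gas phase, each side as the set optimised it, each molecule on its own. Ours, at B3LYP-D3(BJ)/def2-SVP on the set's geometries, are the bond orders (Wiberg, IAO basis) and the IAO charges.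

The reacting atoms form a ring of six atoms at the saddle point, and the calculation gives lengths of 1.69 Å for C5-H2 and 1.18 Å for C2-H2 and 2.30 Å for N8-O6 and 2.14 Å for C3-C5 at the transition state. For the two ring bonds the calculation gives N8-O6 with a bond order of 0.27 and C3-C5 with a bond order of 0.37. For the two bonds to the hydrogen it gives C2-H2 with a bond order of 0.65 and C5-H2 with a bond order of 0.20. On how far the ring bonds have come: N8-O6 has made 73% of its change in bond order, and C3-C5 has made 63% of its change in bond order. On the hydrogen: C2-H2 has made 31% of its change in bond order, and C5-H2 has made 21% of its change in bond order. Setting a ring bond beside a bond to the hydrogen, N8-O6 is further along than C2-H2 at the transition state, and at the transition state, C5-H2 is less advanced than C3-C5. Over all four, on average the four forming and breaking bonds stand at 47% of their change in bond order at the transition state. For the remaining two bonds the calculation gives C2-O6 with a bond order of 1.32 and C3-N8 with a bond order of 1.66.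

For the energies, the calculation gives a barrier above the reactant that comes to 59.3 kcal/mol. The step as a whole has a reaction energy of -17.7 kcal/mol. The back reaction faces a reverse barrier above the separate products that comes to 77.0 kcal/mol.

The verdicts can now be taken item by item. On the barrier: the blind forecast of 54.0 kcal/mol for the barrier was 5.3 kcal/mol too low. On the bond from which the hydrogen departs: the blind forecast of 1.35 Å for C2-H2 at the transition state was 0.17 Å too long. On the bond between the two heteroatoms: the forecast of 2.05 Å for N8-O6 was 0.25 Å too short. On the position of the saddle point: the blind forecast that the transition state would be central holds: the transition state is central.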